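Two bonds have to break in `C[C:4]1(C)[CH2:7][N:5](c2ccccc2F)[C:8]1=O>>C[C:4](C)=[CH2:7].O=[C:8]=[N:5]c1ccccc1F`: C4-C8 and C7-N5. Both belong to the four-membered ring of `C[C:4]1(C)[CH2:7][N:5](c2ccccc2F)[C:8]1=O`, where C4 carries two methyl groups, C7 is a methylene carbon, N5 bears the fluorophenyl group and C8 is the carbonyl carbon. With these two bonds gone, the ring comes apart into `[CH2:7]=[C:4](C)C` and `O=[C:8]=[N:5]c1ccccc1F`; C4-C7 rises to a double bond and N5-C8 rises to a double bond. As drawn, from left to right, this step is a [2+2] cycloreversion of a beta-lactam to an alkene and an isocyanate.

The saddle point of this step and the minima on both sides were optimised at B3LYP-D3(BJ)/def2-SVP, and each further level here is a single point on those geometries. How high does the saddle point lie above the reactant, what does the step cost between the separate molecules, and how far do these numbers differ from one level to the next? Energies are given in electronic energy at B3LYP-D3(BJ)/def2-SVP in the gas phase and a barrier is counted from the reactant at its lowest located minimum, unless something else is named.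

For the step itself the calculation gives a 57.1 kcal/mol barrier above the reactant at its lowest located minimum, in electronic energy at B3LYP-D3(BJ)/def2-SVP in the gas phase. Between the two sides lies a 17.8 kcal/mol reaction energy between the separate, relaxed molecules of the two sides, in electronic energy at B3LYP-D3(BJ)/def2-SVP in the gas phase.

The basis set is the first thing to change. A single point with a new basis set alone brings a 55.0 kcal/mol barrier above the reactant at its lowest located minimum, in electronic energy at B3LYP-D3(BJ)/6-31G(d)//B3LYP-D3(BJ)/def2-SVP in the gas phase. The same single point yields a 17.9 kcal/mol reaction energy between the separate, relaxed molecules of the two sides, in electronic energy at B3LYP-D3(BJ)/6-31G(d)//B3LYP-D3(BJ)/def2-SVP in the gas phase. From B3LYP-D3(BJ)/def2-SVP to B3LYP-D3(BJ)/6-31G(d)//B3LYP-D3(BJ)/def2-SVP the barrier, counted from the reactant at its lowest located minimum, falls by 2.1 kcal/mol; both barriers are in electronic energy in the gas phase.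

A different functional comes next, first on the basis set just used. That single point delivers a 61.6 kcal/mol barrier above the reactant at its lowest located minimum, in electronic energy at M06-2X/6-31G(d)//B3LYP-D3(BJ)/def2-SVP in the gas phase. It also delivers a 21.2 kcal/mol reaction energy between the separate, relaxed molecules of the two sides, in electronic energy at M06-2X/6-31G(d)//B3LYP-D3(BJ)/def2-SVP in the gas phase. From B3LYP-D3(BJ)/def2-SVP to M06-2X/6-31G(d)//B3LYP-D3(BJ)/def2-SVP the barrier, counted from the reactant at its lowest located minimum, rises by 4.5 kcal/mol; both barriers are in electronic energy in the gas phase. On a second basis set the calculation arrives at a 59.0 kcal/mol barrier above the reactant at its lowest located minimum, in electronic energy at M06-2X/6-311+G(d,p)//B3LYP-D3(BJ)/def2-SVP in the gas phase. That single point carries a 17.5 kcal/mol reaction energy between the separate, relaxed molecules of the two sides, in electronic energy at M06-2X/6-311+G(d,p)//B3LYP-D3(BJ)/def2-SVP in the gas phase. From B3LYP-D3(BJ)/def2-SVP to M06-2X/6-311+G(d,p)//B3LYP-D3(BJ)/def2-SVP the barrier, counted from the reactant at its lowest located minimum, rises by 1.9 kcal/mol; both barriers are in electronic energy in the gas phase.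

A third functional closes the series, again on two basis sets. The first of these single points returns a 60.8 kcal/mol barrier above the reactant at its lowest located minimum, in electronic energy at ωB97X-D/6-311+G(d,p)//B3LYP-D3(BJ)/def2-SVP in the gas phase. Beside it stands a 19.2 kcal/mol reaction energy between the separate, relaxed molecules of the two sides, in electronic energy at ωB97X-D/6-311+G(d,p)//B3LYP-D3(BJ)/def2-SVP in the gas phase. From B3LYP-D3(BJ)/def2-SVP to ωB97X-D/6-311+G(d,p)//B3LYP-D3(BJ)/def2-SVP the barrier, counted from the reactant at its lowest located minimum, rises by 3.7 kcal/mol; both barriers are in electronic energy in the gas phase. The final single point returns a 60.8 kcal/mol barrier above the reactant at its lowest located minimum, in electronic energy at ωB97X-D/def2-TZVP//B3LYP-D3(BJ)/def2-SVP in the gas phase. Beside that barrier stands a 16.9 kcal/mol reaction energy between the separate, relaxed molecules of the two sides, in electronic energy at ωB97X-D/def2-TZVP//B3LYP-D3(BJ)/def2-SVP in the gas phase. From B3LYP-D3(BJ)/def2-SVP to ωB97X-D/def2-TZVP//B3LYP-D3(BJ)/def2-SVP the barrier, counted from the reactant at its lowest located minimum, rises by 3.7 kcal/mol; both barriers are in electronic energy in the gas phase.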